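`CC(C)/[CH:1]=[S+:2]/[O-:3].C/[CH:4]=[CH:7]\OC(F)(F)F`

Read the structures as drawn. The partner `CC(C)/[CH:1]=[S+:2]/[O-:3]` carries an isopropyl group on C1, and its three atoms C1, S2 and O3 form the reacting chain. The alkene partner has a methyl group on C4, and on C7 it carries the group that varies: trifluoromethoxy in `C/[CH:4]=[CH:7]\OC(F)(F)F`, trifluoromethyl in `C/[CH:4]=[CH:7]\C(F)(F)F`. The first is attached through oxygen, the second through carbon. Two bonds form, C1-C7 and O3-C4, and they close a ring of five atoms: C1, S2, O3, C4 and C7. The varied group therefore sits directly on an atom that gains a bond, and everything else in the pair is the same.

What could be foreseen from these drawings alone? The forecaster reasoned that C1 would be the electron-rich end of the dipole (probably a mistake, since in a sulfine that end is the oxygen) and that the attack of C1 on C7 would be the key interaction. The forecaster argued that the trifluoromethyl group would make C7 an inviting site for that attack, which is probably also mistaken, since this group normally makes the far carbon, C4, the electrophilic one. The forecaster thought that the oxygen lone pair of the trifluoromethoxy group would push electron density toward C4. The forecaster judged that the inductive pull of the fluorinated oxygen would temper this donor character without reversing it. On the forecaster's premises, that alkene should be a poorer match for C1 attacking C7. The forecaster expected the trifluoromethyl member to have the lower barrier, and it guessed a size for the gap as well.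

Any energy needs a convention: barriers are counted from the separated molecules; unless something else is named they are given in electronic energy, in the gas phase, at ωB97M-V/def2-TZVP//B3LYP-D3(BJ)/def2-SVP. On the direction of the difference, the blind forecast that the trifluoromethyl member would have the lower barrier holds: the barrier in electronic energy above the separated molecules at ωB97M-V/def2-TZVP//B3LYP-D3(BJ)/def2-SVP in the gas phase for the trifluoromethoxy member, 20.3 kcal/mol, is higher than that for the trifluoromethyl member, 17.4 kcal/mol. The blind forecast of 2.5 kcal/mol for the gap by which the trifluoromethyl member would lie below the other, both barriers taken in electronic energy above the separated molecules at ωB97M-V/def2-TZVP//B3LYP-D3(BJ)/def2-SVP in the gas phase, came out 0.4 kcal/mol too small, which counts as a hit. Put as one difference between the two members, the barrier in electronic energy above the separated molecules at ωB97M-V/def2-TZVP//B3LYP-D3(BJ)/def2-SVP in the gas phase of the trifluoromethoxy member lies 2.9 kcal/mol above that of the trifluoromethyl member.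

A barrier is one number, and the structure of each transition state still has to be examined. Two terms need defining for that: by bond order is meant the Wiberg bond order in the IAO basis, by charge the IAO charge, at B3LYP-D3(BJ)/def2-SVP. Where on the path does each saddle point stand? The transition state is early in both members.

The group stands on C7. The bond to ask about then is C1-C7, and with it O3-C4 at the other end of the alkene. How far has each come, and what sits on their outer atoms? The two members are about the same in the share of its change in bond order that C1-C7 has made, the share of its change in bond order that O3-C4 has made, the charge on C1 and the charge on O3, all at the transition state. Within one member, the remaining question is how the two new bonds stand against each other. At the transition state of the trifluoromethyl member, O3-C4 and C1-C7 are about equally far along.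

What remains to compare are the two alkene carbons. At the carbon bearing the varied group, the charge on C7 at the transition state of the trifluoromethoxy member, -0.01 e, is more positive than that at the transition state of the trifluoromethyl member, -0.27 e. At the carbon bearing the methyl group, the charge on C4 at the transition state of the trifluoromethyl member, 0.00 e, is more positive than that at the transition state of the trifluoromethoxy member, -0.04 e.

Where does each step end? The reaction energy in electronic energy between the separate, relaxed molecules of the two sides at ωB97M-V/def2-TZVP//B3LYP-D3(BJ)/def2-SVP in the gas phase for the trifluoromethyl member, -38.2 kcal/mol, is lower than that for the trifluoromethoxy member, -36.3 kcal/mol.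

One check remains: does the order of the two barriers depend on the method behind the energies? At the method used for the geometries, the barrier in electronic energy above the separated molecules at B3LYP-D3(BJ)/def2-SVP in the gas phase for the trifluoromethyl member, 4.8 kcal/mol, is lower than that for the trifluoromethoxy member, 9.0 kcal/mol.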